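Start with what sits at the reacting atoms of the alkyne `[CH:4]#[C:6]c1cccc([N+](=O)[O-])c1`: C6 carries a benzene ring with a nitro group meta to the alkyne, and C4 carries one hydrogen. And the partner? In the sulfenic acid `C[S:8][OH:1]`, S8 carries a methyl group and O1, and O1 carries H1. Here is the step as drawn: `O=[N+]([O-])c1cccc([C:6]#[CH:4])c1.C[S:8][OH:1]>>C[S@@:8]([C:6](c1cccc([N+](=O)[O-])c1)=[CH2:4])=[O:1]`. As drawn, from left to right, this step is a syn addition of a sulfenic acid to an alkyne over five centres, giving the vinyl sulfoxide. What do you find on the right? One molecule, the vinyl sulfoxide `[CH2:4]=[C:6](c1cccc([N+](=O)[O-])c1)[S@:8](C)=[O:1]`. Which bonds are new there? You count two: C4-H1 and C6-S8. Which bond is gone? O1-H1; H1 passes from O1 to C4. What has become of the alkyne carbons? C4-C6, a triple bond on the left, is a double bond on the right. C4 is now a methylene end, with the former H1 and the hydrogen it already had. C6 carries the benzene ring and S8, and it has no hydrogen. And the sulfur? S8 now has three partners, the methyl group, C6 and O1, and the sulfur-oxygen bond, single on the left, is drawn double on the right. The product is drawn with a defined configuration at S8.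

The comparison is of electronic energies in the gas phase; both levels are run on one set of geometries, from B3LYP-D3(BJ)/def2-SVP; a reaction energy is the difference between the separate, relaxed molecules of the two sides. From B3LYP-D3(BJ)/def2-SVP to ωB97M-V/def2-TZVP this step's reaction energy goes from -26.8 kcal/mol to -31.4 kcal/mol, a shift of -4.6 kcal/mol. Within the class, over 289 counted steps, the same change of level shifts the reaction energy by -4.4 kcal/mol in the median, by -5.1 kcal/mol to -2.8 kcal/mol in eight of ten; among those counted, this step lies inside that span. As to a further step of the class, the estimate of the reaction energy at ωB97M-V/def2-TZVP is the value at B3LYP-D3(BJ)/def2-SVP less 4.4 kcal/mol; the margin is 1.6 kcal/mol (how far the span above reaches from its median); the margin is on the shift between the two levels alone, not on how accurate either level is. This step by the rule: -26.8 kcal/mol less 4.4 kcal/mol comes to -31.2 kcal/mol, against -31.4 kcal/mol at ωB97M-V/def2-TZVP, 0.2 kcal/mol away, inside the margin.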